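`O=C1N[CH2:6][CH:4]=[CH:8][CH2:7]1`

Let us put the bonds on the board. C7-H7 breaks, C6-H6 breaks, and H7-H6 forms. The reactant is `O=C1N[CH2:6][CH:4]=[CH:8][CH2:7]1`, a six-membered lactam ring, and what comes off it is dihydrogen, next to `O=c1cccc[nH]1`.

Now we look at where these atoms sit. C7 is the ring carbon beside the carbonyl group. C6 is the ring carbon beside the nitrogen. Between them lies the C8-C4 double bond, with C8 bonded to C7 and C4 bonded to C6. So the two hydrogens stand on the two carbons that flank the alkene, and the reacting atoms H7, C7, C8, C4, C6 and H6 close a ring of six atoms at the transition state.

The two carbons have different neighbours, a carbonyl group on one side and a nitrogen on the other. Does that difference show in the two breaking bonds at the saddle point? And how close have the two hydrogens come to each other there?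

We take the distances to begin with. The calculation gives a C7-H7 distance of 1.09 Å in the reactant as the data set optimised it and a C6-H6 distance of 1.10 Å. At the saddle point it gives lengths of 0.94 Å for H7-H6 and 1.56 Å for C7-H7 and 1.55 Å for C6-H6 at the transition state. For dihydrogen itself the calculation gives an H7-H6 distance of 0.75 Å in the products as the data set optimised them together.

Distances are one measure, bond orders another, and a word on terms is due here: by bond order is meant the Wiberg bond order in the IAO basis, by charge the IAO charge, at B3LYP-D3(BJ)/def2-SVP on the data set's geometries. On the question of the two carbons, the calculation finds that at the transition state, C7-H7 and C6-H6 are about equally far along. On how far each bond has come: C7-H7 stands at 60% of its change in bond order at the transition state, and C6-H6 stands at 60% of its change in bond order. For the new bond, H7-H6 stands at 52% of its change in bond order.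

What of the carbon skeleton of the six-atom ring? There the calculation gives a C7-C8 bond order of 1.32, a C4-C6 bond order of 1.30 and a C8-C4 bond order of 1.56.

Does the saddle point look like one side or the other? By the calculation, the saddle point is central.

Only now do we ask about heights, and we fix the convention: unless something else is named, an energy here is an electronic energy at ωB97X-D3/def2-TZVP in the gas phase, and a barrier is counted from the reactant as the data set optimised it. The energies at ωB97X-D3/def2-TZVP are those of the data set of Grambow, Pattanaik and Green; the set checked that the motion of the imaginary mode fits the bonds that change and reports no path followed down from the saddle point; bond orders, charges and any energy named at B3LYP-D3(BJ)/def2-SVP are ours, on the data set's geometries.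

How high is the climb out of the lactam? The calculation gives a barrier of 60.3 kcal/mol in electronic energy at ωB97X-D3/def2-TZVP in the gas phase (above the reactant as the data set optimised it). How do the two sides compare? The calculation gives a reaction energy of 17.6 kcal/mol in electronic energy at ωB97X-D3/def2-TZVP in the gas phase (between the two sides as the data set optimised them). And for the way back, putting dihydrogen onto C7 and C6 again, the calculation gives a 42.6 kcal/mol reverse barrier in electronic energy at ωB97X-D3/def2-TZVP in the gas phase (above the products as the data set optimised them together, as one complex).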